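`C[C@@H:8](CO)[NH:4][CH:1]=[O:7]`

What barrier belongs to the following step, and what is to be allowed for on a next step of its kind? In the reactant, C1 carries a hydrogen and the doubly bonded O7, N4 carries one hydrogen, and C8 carries a hydrogen, a methyl group and a hydroxymethyl group, whose hydroxyl stands one carbon away from C8: `C[C@@H:8](CO)[NH:4][CH:1]=[O:7]>>[H]/[N:4]=[CH:1]/[O:7][C@@H:8](C)CO`. A carbon-oxygen bond forms, a carbon-nitrogen bond breaks, a carbon-nitrogen single bond becomes a double bond and a carbon-oxygen double bond becomes a single bond: this step and the other members of its class, steps that start from one molecule, taken from two public data sets and computed anew, share this pattern of bonds. The sorting looks at the changing bonds and at which of them share an atom, at nothing beyond in the molecule; the members hold up to 10 non-hydrogen atoms.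

The reactant is a formamide: N4 joins the formyl carbon C1 to the stereocentre C8, and O7 is the carbonyl oxygen of the formyl group. The new bond C8-O7 forms and C8-N4 breaks, which hands C8 from the nitrogen to the carbonyl oxygen of the same molecule. C1-O7 drops to a single bond and N4-C1 rises to a double bond. At the saddle point the reacting atoms C8, N4, C1 and O7 form a ring of four atoms. The product is a formimidate: O7 now bears C8 and C1, C1 bears a hydrogen and the double bond to N4, and N4 bears that double bond and one hydrogen.

Counted from the minimum at the reactant end of the path: electronic energies, gas phase, geometries from B3LYP-D3(BJ)/def2-SVP throughout. Between M06-2X/def2-TZVP and ωB97M-V/def2-TZVP this step's barrier moves by -3.3 kcal/mol: from 73.6 kcal/mol to 70.3 kcal/mol. The class's own record, 122 steps computed alike: a median move of -2.3 kcal/mol, eight of ten from -3.6 kcal/mol to -1.6 kcal/mol: this step lies inside that span. What to allow for on a next step of this class computed alike: 1.3 kcal/mol around the barrier at M06-2X/def2-TZVP with the class's median added, as in eight of ten or more of these steps. On this step itself the barrier at M06-2X/def2-TZVP lies 3.3 kcal/mol from the one at ωB97M-V/def2-TZVP; the median added brings it to 71.3 kcal/mol, 1.0 kcal/mol away: within the allowance. This step is one of the 122 steps counted.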